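Start with the groups on the reacting atoms, as drawn: `O=[C:5]=[C:3](Cl)Cl.C[Si](C)(C)[C:2]#[CH:1]>>C[Si](C)(C)[C:2]1=[CH:1][C:5](=O)[C:3]1(Cl)Cl`. The step drawn here, read from left to right, is a [2+2] cycloaddition of a ketene with an alkyne to a cyclobutenone. In the ketene `O=[C:5]=[C:3](Cl)Cl`, C3 carries two chlorine atoms and is double-bonded to C5, and C5 carries the oxygen, also through a double bond, with no other group on it. The alkyne `[CH:1]#[C:2][Si](C)(C)C` has two unlike ends: C1 is the terminal carbon with its one hydrogen, and C2 carries the trimethylsilyl group, attached through silicon. Two bonds form. C3-C2 joins the carbon with the two chlorines to the carbon with the silyl group. C5-C1 joins the carbon with the oxygen to the carbon with the hydrogen. C3-C5 drops to a single bond. C1-C2, a triple bond in the alkyne, is a double bond in the product `C[Si](C)(C)[C:2]1=[CH:1][C:5](=O)[C:3]1(Cl)Cl`. The ring of the product has four carbons, and the oxygen on C5 is that of a ketone. The zero of every barrier is the separated molecules; no structure was relaxed in a solvent model: each such model acts on the gas-phase geometries as they are; the barriers told here are electronic energies, all at B3LYP-D3(BJ)/def2-SVP. For this step a barrier of 6.7 kcal/mol in the gas phase stands beside one of 5.6 kcal/mol in a conductor-like polarizable continuum model of toluene, and the shift is -1.1 kcal/mol. Taking the 102 counted steps of the class together, the median shift of the barrier is -0.9 kcal/mol; eight of ten lie between -1.5 kcal/mol and -0.2 kcal/mol; this step belongs to those counted and lies within that span. For a further step that belongs to this class, its barrier in the gas phase less 0.9 kcal/mol stands for the one in the conductor-like model of toluene; the margin on that is 0.7 kcal/mol, the span's greatest distance from the median; the margin is on the shift alone, not on how true the continuum model is; at 0.7 kcal/mol the margin is over half of the median's 0.9 kcal/mol: the rule says which way the barrier shifts rather than how far. Worked through for this step, 6.7 kcal/mol less 0.9 kcal/mol equals 5.8 kcal/mol, beside 5.6 kcal/mol computed in the conductor-like model of toluene; the gap, 0.2 kcal/mol, lies inside the margin; had nothing been taken off, 1.1 kcal/mol would lie between the two.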